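How far along are the two new ring bonds when this step reaches its saddle point? The reaction as drawn is `COC[C:3]#[N+:8][N-:2]C.N#CC[N:5]=[CH2:4]>>COC[C:3]1=[N:8][N:2](C)[CH2:4][N:5]1CC#N`. As drawn, from left to right, this step is a 1,3-dipolar cycloaddition of a nitrile imine to an imine. Here partner A is `C[N-:2][N+:8]#[C:3]COC`, which bears N2, C3 and N8, and partner B is `[CH2:4]=[N:5]CC#N`, which bears C4 and N5.

Partner A carries a methyl group on N2 and a methoxymethyl group on C3. Partner B carries a cyanomethyl group on N5 and has a methylene end at C4. Reading the structures, C3-N5 forms and N2-C4 forms, and a ring of five atoms closes: C3, N8, N2, C4 and N5. N5-C4 drops to a single bond, and C3-N8 is drawn triple on the left and double on the right.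

Which pairing of frontier orbitals lies closer in energy? In the calculation, the gap from the HOMO of partner B to the LUMO of partner A at B3LYP-D3(BJ)/def2-SVP, 7.2 eV, is larger than the gap from the HOMO of partner A to the LUMO of partner B at B3LYP-D3(BJ)/def2-SVP, 5.0 eV.

Now the saddle point. The optimised structure has 2.23 Å for C3-N5 and 2.29 Å for N2-C4 at the transition state. For comparison, the minimum on the far side has C3-N5 at 1.41 Å at the product end of the path and N2-C4 at 1.46 Å. Has one new bond got further than the other? Note that charges are IAO charges and bond orders are Wiberg bond orders in the IAO basis, at B3LYP-D3(BJ)/def2-SVP. For the forming pair, the bond order of C3-N5 at the transition state, 0.24, and that of N2-C4, 0.23, are about the same, and on average the two forming bonds stand at 22% of their change in bond order at the transition state. N2-C4 and C3-N5 are about equally far along at the transition state. What remains of the old framework at that point? It stands at a bond order of 2.01 for C3-N8 at the transition state, a bond order of 1.73 for N5-C4 and a bond order of 1.45 for N2-N8. Where does that place the saddle point between the two ends? The transition state is early, and along the path the bonds change in one stage.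

How high is the climb, and where does the step end? Here the level is ωB97M-V/def2-TZVP//B3LYP-D3(BJ)/def2-SVP in the gas phase, energies are told in electronic energy with zero-point energy and a barrier is measured from the complex of the two partners, save where something else is named. The calculation gives a barrier of 12.1 kcal/mol above the complex of the two partners, in electronic energy with zero-point energy at ωB97M-V/def2-TZVP//B3LYP-D3(BJ)/def2-SVP in the gas phase. The path ends with a reaction energy of -53.7 kcal/mol between the minima at the two ends of the path, in electronic energy with zero-point energy at ωB97M-V/def2-TZVP//B3LYP-D3(BJ)/def2-SVP in the gas phase.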